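`C=CC[N:9]=[N+:3]=[N-:2].Clc1ccc([C:8]#[CH:5])cc1`

Notes on the azide plus arylalkyne series, for later use. Start at the reacting atoms. The alkyne partner is `[CH:5]#[C:8]c1ccc(Cl)cc1` in all five members: C8 holds the chlorophenyl ring and C5 holds a hydrogen. On the azide side the reacting ends are N9, which bears the varied group, and N2, the bare terminal nitrogen, with N3 between them. Drawn out for the allyl member, the reaction is `C=CC[N:9]=[N+:3]=[N-:2].Clc1ccc([C:8]#[CH:5])cc1>>C=CC[n:9]1[n:3][n:2][c:8](-c2ccc(Cl)cc2)[cH:5]1`. Two bonds form, N9-C5 and N2-C8, and the product has a five-membered ring of three nitrogens and two carbons. Every member does this.

What differs sits right on N9. Three members have a methylene carbon there: the allyl azide `C=CC[N:9]=[N+:3]=[N-:2]`, where that carbon carries a carbon-carbon double bond; the methoxymethyl azide `COC[N:9]=[N+:3]=[N-:2]`, where it carries an oxygen with a methyl group behind it; and the ethyl azide `CC[N:9]=[N+:3]=[N-:2]`, where it carries a methyl group. The methyl azide `C[N:9]=[N+:3]=[N-:2]` has one carbon on N9, with three hydrogens. The vinyl azide `C=C[N:9]=[N+:3]=[N-:2]` stands apart: the carbon on N9 is itself part of a double bond.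

The forecaster reasoned that only the group on N9 would set the ranking, with one alkyne in every member. The forecaster thought that the azide would act as the acceptor toward the terminal alkyne carbon, and that groups lowering the azide's empty orbital would lower the barrier. The forecaster expected vinyl to have the lowest barrier because conjugation with N9 should pull that orbital down. Methoxymethyl should come next because its oxygen would withdraw through the bonds without any conjugation. Allyl should be third, with a mild inductive pull expected from its double bond. The forecaster argued that methyl and ethyl would donate into the azide and make it a worse acceptor, and that ethyl would donate a little more. Methyl would then be fourth, with ethyl expected at the top of the order.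

Now the energies. Energies are given in electronic energy at ωB97M-V/def2-TZVP//B3LYP-D3(BJ)/def2-SVP in the gas phase and a barrier is counted from the separated molecules, unless something else is named. The blind forecast that the barriers would rise in the order the vinyl member, the methoxymethyl member, the allyl member, the methyl member and the ethyl member does not hold: in rising order of the barrier in electronic energy above the separated molecules at ωB97M-V/def2-TZVP//B3LYP-D3(BJ)/def2-SVP in the gas phase: the ethyl member, 19.9 kcal/mol, and the methoxymethyl member, 19.9 kcal/mol, and the allyl member, 20.0 kcal/mol, and the methyl member, 20.2 kcal/mol, about the same; the vinyl member, 21.4 kcal/mol. These five azides span a range of 1.5 kcal/mol between the lowest and the highest value of the barrier in electronic energy above the separated molecules at ωB97M-V/def2-TZVP//B3LYP-D3(BJ)/def2-SVP in the gas phase in the series.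

Next quantity to put beside the barriers: the reaction energy. In rising order of the reaction energy in electronic energy between the separate, relaxed molecules of the two sides at ωB97M-V/def2-TZVP//B3LYP-D3(BJ)/def2-SVP in the gas phase: the ethyl member, -76.2 kcal/mol, and the methyl member, -76.2 kcal/mol, and the allyl member, -75.9 kcal/mol, and the methoxymethyl member, -75.2 kcal/mol, about the same; the vinyl member, -73.0 kcal/mol.

On to the transition state itself, where bonds and charges are the things to read. The charges are IAO charges and the bond orders are of Wiberg's kind, in the IAO basis, at B3LYP-D3(BJ)/def2-SVP. The transition state is early in all five members. In the allyl, methyl and ethyl members the reacting atoms form a ring of five atoms at the transition state.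

How far have the new bonds got? Take the methyl azide as the plain case. N9-C5 has covered 23% of the way to its product bond order at the transition state of the methyl member, and N2-C8 has covered 20% of the way to its product bond order. At the transition state of the methyl member, N9-C5 and N2-C8 are about equally far along. Same question for the vinyl azide, with its double bond on N9. N9-C5 has covered 22% of the way to its product bond order at the transition state of the vinyl member, and N2-C8 has covered 21% of the way to its product bond order. At the transition state of the vinyl member, N9-C5 and N2-C8 are about equally far along. Then the methoxymethyl azide, with its oxygen. N9-C5 has covered 23% of the way to its product bond order at the transition state of the methoxymethyl member, and N2-C8 has covered 20% of the way to its product bond order.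

Now the charges, one atom at a time, starting from N9. In rising order of the charge on N9 at the transition state: the methoxymethyl member, -0.22 e; the allyl member, -0.19 e, and the ethyl member, -0.19 e, and the methyl member, -0.19 e, about the same; the vinyl member, -0.16 e. The terminal nitrogen comes next, with N2 with a charge of -0.17 e at the transition state of the methyl member beside N2 with a charge of -0.14 e at the transition state of the vinyl member. Over on the alkyne, the hydrogen-bearing carbon shows C5 with a charge of -0.19 e at the transition state of the methyl member beside C5 with a charge of -0.18 e at the transition state of the vinyl member. The aryl-bearing carbon shows C8 with a charge of -0.06 e at the transition state of the methyl member beside C8 with a charge of -0.05 e at the transition state of the vinyl member.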